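Which of the two new bonds forms first when this ketene meets the alkyne, and how high is the climb?

Let us start from the drawing, `c1cc([C:1]([CH:2]=[C:6]=[O:10])=[O:5])co1.CO[C:3]#[CH:9]>>CO[c:3]1[o:5][c:1](-c2ccoc2)[cH:2][c:6](=[O:10])[cH:9]1`. In the left partner, C1 carries a furan ring and is double-bonded to O5. C1 is also joined to C2, and C2 is double-bonded to the ketene carbon C6, which in turn is double-bonded to O10. The right partner has a triple bond between C3 and C9. C3 carries the methoxy group and C9 carries a hydrogen. Two bonds form, O5-C3 and C6-C9. The drawn product holds a six-membered ring.

The step drawn here, read from left to right, is a [4+2] cycloaddition of an alpha-oxoketene with an alkyne to a 4H-pyran-4-one.

Here is what a forecaster expected from these structures alone. The forecaster reasoned that the ketene carbon C6 was strongly electrophilic and should be the natural point of attack. It expected the methoxy group to push electron density onto C9, and C3 should be able to bear positive character. That pairing would bring C9 onto C6 first and swing O5 onto C3 afterward. The forecaster pictured two stages on a single saddle: a nucleophilic addition and then a closure at oxygen. The forecaster judged the transition state to be central because the first bond should already be well developed. The forecaster argued from the high reactivity of both partners to its figure for the barrier.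

Now to the calculation. The level is B3LYP-D3(BJ)/def2-SVP in the gas phase and the energies are given in electronic energy, unless something else is named; a barrier is counted from the complex of the two partners. By bond order is meant the Wiberg bond order in the IAO basis.

Keep your eye on C6-C9 and O5-C3. At 2% of the stretch of the path in which the bonds change the electronic energy at B3LYP-D3(BJ)/def2-SVP in the gas phase is 7.6 kcal/mol above the complex of the two partners, with O5-C3 at 2.71 Å (bond order 0.01), C6-C9 at 2.45 Å (0.11).

Where does the transition state lie? The transition state comes at 18% of the stretch of the path in which the bonds change. As for its position, the blind forecast that the transition state would be central does not hold: the two forming bonds have made 15% of their change in bond order at the transition state, on average: by that measure (under 40% early, over 60% late) it is early; where it lies on the way, in per cent of the stretch, is another measure.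

Do the two bonds change together or one after the other? The blind forecast that C6-C9 would change before O5-C3 along the path holds: along the path C6-C9 changes before O5-C3. C6-C9 reaches half of its change at 31% of the stretch of the path in which the bonds change, and O5-C3 reaches half of its change at 71% of that stretch. On the shape of the path, the blind forecast that the path would run in two stages does not hold: the path runs in one stage.

How high is the climb? The calculation gives a barrier of 14.5 kcal/mol in electronic energy above the complex of the two partners at ωB97M-V/def2-TZVP//B3LYP-D3(BJ)/def2-SVP in the gas phase. Beside it stands a barrier of 9.4 kcal/mol in electronic energy above the complex of the two partners at B3LYP-D3(BJ)/def2-SVP in the gas phase. The blind forecast of 14.0 kcal/mol for the barrier in electronic energy above the complex of the two partners at B3LYP-D3(BJ)/def2-SVP in the gas phase was 4.6 kcal/mol too high.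

Now return to C6-C9 and O5-C3. At 51% of the stretch of the path in which the bonds change the electronic energy at B3LYP-D3(BJ)/def2-SVP in the gas phase is 1.2 kcal/mol above the complex of the two partners, with O5-C3 at 2.33 Å (bond order 0.21), C6-C9 at 1.58 Å (0.84). At 51% of that stretch the path is not yet at its end: the energy there lies 69.3 kcal/mol above the minimum at the product end of the path. Finally comes a reaction energy in electronic energy between the minima at the two ends of the path at B3LYP-D3(BJ)/def2-SVP in the gas phase that comes to -68.1 kcal/mol.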